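Read as drawn, the azide `C[N:8]=[N+:6]=[N-:1]` carries a methyl group on N8, which is joined to the central, formally positive N6, and N6 in turn to the terminal, formally negative N1. Its partner `[NH:5]=[C:3]=O` has a carbon, C3, held between an oxygen atom and N5, and N5 bears the only hydrogen of that molecule. The product `C[n:8]1[n:6][n:1][nH:5][c:3]1=O` is a ring of five atoms in which the methyl group still stands on N8, the oxygen still on C3 and the hydrogen still on N5. Two ring bonds are new. N8-C3 forms between the methyl-bearing nitrogen and the carbonyl carbon, and N5-N1 forms between the nitrogen with the hydrogen and the azide terminus. The whole change is written `C[N:8]=[N+:6]=[N-:1].O=[C:3]=[NH:5]>>C[n:8]1[c:3](=O)[nH:5][n:1][n:6]1`. At the saddle point the reacting atoms form a ring of five atoms, and that geometry, like those of the minima on both sides, was optimised at B3LYP-D3(BJ)/def2-SVP in the gas phase; every other level enters as a single point on these geometries.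

How high is the barrier of this step, and how does the number differ from one level to another? A convention is needed before any energy is quoted: what follows is electronic energy at B3LYP-D3(BJ)/def2-SVP in the gas phase wherever nothing else is named, with each barrier counted from the separated molecules.

The differences come before the barriers themselves. Within the geometry's own level the contribution of one term can be isolated: at B3LYP-D3(BJ)/def2-SVP, in electronic energy, the D3(BJ) dispersion term lowers the barrier, counted from the separated molecules, by 4.0 kcal/mol. For the remaining level, going from B3LYP-D3(BJ)/def2-SVP to ωB97M-V/def2-TZVP//B3LYP-D3(BJ)/def2-SVP, in electronic energy in the gas phase, raises the barrier, counted from the separated molecules, by 4.2 kcal/mol.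

As for the barriers of this one saddle point, on the geometries optimised at B3LYP-D3(BJ)/def2-SVP, the saddle point's and those of the minima on both sides, the barrier in electronic energy above the separated molecules in the gas phase comes to 20.6 kcal/mol at B3LYP-D3(BJ)/def2-SVP, 24.6 kcal/mol at B3LYP/def2-SVP and 24.8 kcal/mol at ωB97M-V/def2-TZVP.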